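The bonds to make and the bonds to break are what you look for in `C[C:6](O)([NH:5][CH3:4])[CH3:7]>>C[C-:6](O)[NH+:5]=[CH2:4].[CH4:7]`. What changes in this step is this: a carbon-hydrogen bond forms, a carbon-carbon bond breaks, a carbon-hydrogen bond breaks and a carbon-nitrogen single bond becomes a double bond; the class of this step holds steps that start from one molecule, taken from two public data sets and computed anew, that share one pattern of such changes with it. In the steps of one class the same bonds change and the same ones share an atom; the members have at most 10 non-hydrogen atoms. What do you make? One new bond, C7-H4. What do you break? Two bonds, C6-C7 and C4-H4. Now look at the reactant, `[CH3:4][NH:5][C:6](C)([CH3:7])O`, and find the atoms. C6 carries four groups: a hydroxyl group, an unlabelled methyl group, the methyl group whose carbon is C7, and the amino nitrogen N5. N5 bears one hydrogen and the methyl group whose carbon is C4. Where is H4 at the start? On C4, as one of that group's three hydrogens. Read along the drawing and you find H4, C4, N5, C6 and C7 in a chain of five atoms. Which atoms carry a formal charge in the reactant? None do. And what comes out? Two molecules. One is methane, `[CH4:7]`, whose carbon C7 now bears the former H4. The other, `[CH2:4]=[NH+:5][C-:6](C)O`, is drawn with a double bond between C4 and N5: C4 is now a methylene end, N5 bears a positive formal charge, and C6, with its hydroxyl group and its remaining methyl group, bears a negative formal charge. B3LYP-D3(BJ)/def2-SVP, gas phase, for energies, geometries and harmonic frequencies alike; in this class one molecule passes through the saddle point, and both barriers count from the minimum at the reactant end of the path. Zero-point energy is what a molecule's vibrations keep at absolute zero; a barrier takes in its change from starting point to saddle point. With zero-point energy the barrier of this step reads 66.8 kcal/mol, in electronic energy 72.3 kcal/mol: they differ by the correction, -5.5 kcal/mol. 69 steps of the class are counted: their median correction is -5.8 kcal/mol, and four of five run from -6.5 kcal/mol to -4.4 kcal/mol; this step's correction lies inside that range. With 5.8 kcal/mol taken off, the electronic barrier met the barrier with zero-point energy within 1.4 kcal/mol in at least four of five counted steps; the same serves for a further step of the class. Tried on this step: 72.3 kcal/mol with 5.8 kcal/mol taken off comes to 66.5 kcal/mol; the calculation gives 66.8 kcal/mol: 0.3 kcal/mol off, inside the margin.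

How often such an estimate holds was counted on some computed cases of the class; for further cases it may hold less often.

With the geometries unchanged, a better level, ωB97M-V/def2-TZVP, gives this step an electronic barrier of 81.0 kcal/mol.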